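The question is how the reaction `c1ccc([N+:9]([CH-:5][CH:1]=[CH2:8])=[CH2:7])cc1>>c1ccc([N:9]2[CH:5]=[CH:1][CH2:8][CH2:7]2)cc1` runs along its path, from the reactant end to the product end, and how high its barrier stands.

One bond has to be made, C7-C8, and the drawing shows none that has to be broken outright. In the drawing, N9-C7 drops to a single bond, C1-C8 drops to a single bond and C5-C1 rises to a double bond. On the left, N9 bears the formal positive charge and is doubly bonded to C7, while C5 bears the formal negative charge and is joined to the vinyl unit of C1 and C8. The chain runs C7, N9, C5, C1, C8, so a link between its two terminal carbons closes a ring. The ring drawn on the right is five-membered, with nitrogen as its one heteroatom, and the formal charges are gone. The phenyl group stands on N9 on both sides, drawn alike. The step drawn here, read from left to right, is a 1,5-electrocyclisation of a C-vinyl azomethine ylide.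

What is open is the place of the transition state, the height of the barrier and the course of C7-C8 on the way to the ring. The bond orders are of Wiberg's kind, in the IAO basis and the charges are IAO charges. Along the path the bonds change in one stage. Where does the transition state lie? The transition state lies at 34% of the stretch of the path in which the bonds change. How far has the bond change come at that place? Judged by how far the bond change has come at the transition state, 31% (under 40% early, over 60% late), the transition state is early; the per cent of the stretch says where it lies on the way, which is another measure.

What follows is electronic energy at B3LYP-D3(BJ)/def2-SVP in the gas phase wherever nothing else is named, with each barrier counted from the minimum at the reactant end of the path. How high is the barrier to this ring closure? The calculation gives an 8.9 kcal/mol barrier in electronic energy above the minimum at the reactant end of the path at B3LYP-D3(BJ)/def2-SVP in the gas phase. Beside it stands an 8.3 kcal/mol barrier in electronic energy above the minimum at the reactant end of the path at ωB97M-V/def2-TZVP//B3LYP-D3(BJ)/def2-SVP in the gas phase.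

Where along the stretch does C7-C8 reach the midpoint of its change? C7-C8 is half changed at 48% of the stretch of the path in which the bonds change. C7 and C8 are the two terminal carbons of the chain, and C7-C8 is the bond to read at the next point. 51% into the stretch of the path in which the bonds change, the electronic energy at B3LYP-D3(BJ)/def2-SVP in the gas phase stands at 6.2 kcal/mol above the minimum at the reactant end of the path; C7-C8 is 2.30 Å long (bond order 0.62). C1 and C5 carry the double bond of the drawn ring, and C7 and C8 are its two methylene carbons. Staying with C7 and C8, 100% into that stretch the energy stands at -29.2 kcal/mol; C7-C8 is 1.74 Å long (bond order 0.96).

At 100% of that stretch the path is not yet at its end: the energy there lies 13.3 kcal/mol above the minimum at the product end of the path. The step as drawn comes out at a -42.5 kcal/mol reaction energy in electronic energy between the minima at the two ends of the path at B3LYP-D3(BJ)/def2-SVP in the gas phase.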